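Here is the molecule: `C(c1c([C@]2(CC[C@H](CNc3[c:6](cccn3)[NH:7][C:2](=[O:8])[c:5]3[cH:3]cn[o:4]3)CC2)C#N)cccc1)(F)(F)F`

Begin at the nitrile, on a cyclohexane carbon that also carries a phenyl ring with a trifluoromethyl group beside its point of attachment. Cross to the opposite ring carbon, follow its methylene to the amine nitrogen, and step onto the pyridine ring. The next ring carbon along, C6, holds N7. N7 holds H7 and the carbonyl carbon C2, and C2 holds O8 and, through C5, an isoxazole ring whose oxygen is O4. What moves here? The step is a turn around the bond from carbon to nitrogen in an N-aryl amide. The axis is C2-N7. C6 and H7 trade places: C6 is on the side of O8 before the turn, H7 after the turn. A neural network potential named OrbMol v2 supplied both geometries and energies.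

Given the structures, the kind of step and a remark on the starting form, and no number, the forecaster read C2-N7 as the amide bond, whose turning broke the overlap between the nitrogen lone pair and the carbonyl. At the start it placed the pyridine ring on the oxygen side and H7 opposite, with H7 leaning towards O4 and the neighbouring amine hydrogen reaching O8, and it judged that both contacts stabilised that form. At the end it saw the pyridine ring beside the isoxazole, forced out of plane and losing its conjugation with N7. The contact to O8 was gone, although H7 beside O8 cost little, so it placed the end clearly uphill, further than in a plain anilide. For the barrier it began from an ordinary secondary amide, let the aryl group on N7 reduce it by competing for the lone pair, and let the electron-poor isoxazole increase it by making the carbonyl more demanding. The lost contacts added a little, and the gas phase offered nothing that favoured the ground state. At the saddle point it pictured N7 as pyramidal and the bond as stripped of its double-bond character, and therefore stretched.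

What does the turn cost? Gas-phase electronic energy is meant, counted from the first minimum. The computation shows a climb of 19.0 kcal/mol to the saddle point. The path started from one starting conformer. The step ends 5.0 kcal/mol above its start, which leaves a barrier of 14.0 kcal/mol for the way back.

How did the forecast fare? The forecast of 19.0 kcal/mol for the barrier met the computed value. On the end minus the start the forecaster offered 7.0 kcal/mol, which is 2.0 kcal/mol too high. OrbMol v2 aims to copy ωB97M-V with def2-TZVPD.

And the axis? C2-N7 moves from 1.36 Å before the turn to 1.43 Å in the transition state and to 1.36 Å after the turn. The guess of 1.43 Å for the axis at the saddle point met the computed value. What happens at N7? The total of the bond angles around N7 moves from 360° through about 340° at the transition state to 358°, and at the saddle point both groups on N7 lean toward O8, one on each face of the carbonyl plane. Where does H7 go? H7···O4 comes to 3.4 Å in the transition structure, against 2.2 Å before the turn and 3.9 Å after the turn. Before the turn the torsion O8-C2-N7-H7 is about 175°, at the transition state 65°, after the turn about -5°, and the torsion O8-C2-N7-C6 moves from about 0° through -63° in the transition state to about -170°. The group joined through C6-N7 turns as well. C2-C5 passes from 1.49 Å through 1.48 Å at the saddle point to 1.49 Å, and the twist about C2-C5 (zero when flat) moves from about 0° through about 0° in the transition structure to about 15°. Just one of the two ways over the top was followed.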